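Let us put the reaction on the board as drawn: `C=C/[CH:7]=[N+:2](/C)[O-:4].c1coc([C:3]#[CH:9])c1>>C=C[C@H:7]1[N:2](C)[O:4][CH:9]=[C:3]1c1ccco1`. On one side we have the nitrone `C=C/[CH:7]=[N+:2](/C)[O-:4]`, with a vinyl group on C7, a methyl group on N2 and a formal negative charge on O4. On the other side stands `c1coc([C:3]#[CH:9])c1`, a terminal alkyne with a furyl ring on C3 and a bare hydrogen on C9. C7 and O4 are the two ends that must bond to the alkyne, with N2 between them. The question for us is which alkyne carbon goes to which end.

We have two ways to join them. We call one the substituted carbon at carbon path: C7-C3 forms and O4-C9 forms, giving `C=C[C@@H:7]1[C:3](c2ccco2)=[CH:9][O:4][N:2]1C`, with the furyl ring on the ring carbon next to C7. We call the other the substituted carbon at oxygen path: C7-C9 forms and O4-C3 forms, giving `C=C[C@@H:7]1[CH:9]=[C:3](c2ccco2)[O:4][N:2]1C`, with the furyl ring on the carbon bound to O4. In both products C7, N2, O4, C3 and C9 make up a five-membered ring, C7-N2 drops to a single bond, and the carbon-carbon triple bond ends up as a double bond.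

What would one expect from these drawings alone? The forecaster reasoned that the furyl ring would act as an electron-rich donor and make the alkyne the nucleophilic partner. It reasoned that the largest frontier coefficient would sit on the unsubstituted C9. The forecaster thought that the vinyl-bearing nitrone would be the acceptor and that C7 would be its most electrophilic site. To the forecaster the best orbital match would join C7 with C9 and leave O4 for C3. The forecaster argued that a furyl ring next to the vinyl-bearing C7 would put two substituents on adjacent ring atoms, and that O4 would offer an open site with nothing on it. The forecaster expected that the substituted carbon at oxygen path would have the lower barrier, and that a definite gap would separate the two paths.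

For what comes now, energies are given in electronic energy at ωB97M-V/def2-TZVP//B3LYP-D3(BJ)/def2-SVP in the gas phase and a barrier is counted from the separated molecules, unless something else is named. On the barriers, the blind forecast that the substituted carbon at oxygen path would have the lower barrier does not hold: the barrier in electronic energy above the separated molecules at ωB97M-V/def2-TZVP//B3LYP-D3(BJ)/def2-SVP in the gas phase on the substituted carbon at carbon path, 11.7 kcal/mol, is lower than that on the substituted carbon at oxygen path, 14.6 kcal/mol. The blind forecast of 2.5 kcal/mol for the gap by which the substituted carbon at oxygen path would lie below the other, both barriers taken in electronic energy above the separated molecules at ωB97M-V/def2-TZVP//B3LYP-D3(BJ)/def2-SVP in the gas phase, came out 5.4 kcal/mol too large.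

Now we walk each path to its saddle point, where the reacting atoms form a ring of five atoms on both paths. C7 meets C3 on one path and C9 on the other, and O4 takes the remaining alkyne carbon. The optimised saddle point of the substituted carbon at carbon path has lengths of 2.28 Å for C7-C3 and 1.96 Å for O4-C9 at the transition state of the substituted carbon at carbon path. We turn the alkyne the other way round. The optimised saddle point there has lengths of 2.14 Å for C7-C9 and 2.15 Å for O4-C3 at the transition state of the substituted carbon at oxygen path.

How far have the bonds come at these two points? Bond orders are Wiberg bond orders in the IAO basis, at B3LYP-D3(BJ)/def2-SVP. The transition state is early in both paths. With these measures in hand, the two paths are about the same in the mean share of their change in bond order that the two forming bonds have made and the synchronicity, all at the transition state.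

Now we set the two saddle points against each other. The barrier in electronic energy above the separated molecules at ωB97M-V/def2-TZVP//B3LYP-D3(BJ)/def2-SVP in the gas phase of the substituted carbon at oxygen path lies 2.9 kcal/mol above that of the substituted carbon at carbon path. In the calculation, the substituted carbon at carbon path is favoured over the substituted carbon at oxygen path, of the paths computed.

We can also look past the saddle points, to the two five-membered rings on the product side, which differ in where the furyl ring stands. The reaction energy in electronic energy between the separate, relaxed molecules of the two sides at ωB97M-V/def2-TZVP//B3LYP-D3(BJ)/def2-SVP in the gas phase on the substituted carbon at carbon path, -48.0 kcal/mol, and that on the substituted carbon at oxygen path, -47.3 kcal/mol, are about the same.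

One last pair of barriers goes on the board. The barrier in electronic energy above the separated molecules at B3LYP-D3(BJ)/def2-SVP in the gas phase on the substituted carbon at carbon path, 7.8 kcal/mol, is lower than that on the substituted carbon at oxygen path, 10.9 kcal/mol.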